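How does the phenyl ring in `c1cc[c:6]([O:2][C:1](C2OCCO2)=[S:4])cc1>>c1cc[c:6]([S:4][C:1](C2OCCO2)=[O:2])cc1` get from oxygen to sulfur, and what does that cost?

Start with the bonds that have to change. C6-S4 forms and C6-O2 breaks. C6 is a carbon of the phenyl ring, and the ring carries no other group. C1 is bonded to both O2 and S4. In the drawing, O2-C1 rises to a double bond and C1-S4 drops to a single bond. C1 also bears one further group. That group is a five-membered ring with two oxygen atoms.

As drawn, from left to right, this step is a 1,3 shift of an aryl group from oxygen to sulfur in O-aryl thiono compounds.

How long are the two bonds at C6 at the saddle point? The ends of the path supply the scale, with C6-O2 measuring 1.40 Å at the reactant end of the path and C6-S4 measuring 1.79 Å at the product end of the path. The optimised saddle point, which has a single imaginary frequency of 561i cm-1, shows lengths of 2.32 Å for C6-S4 and 1.90 Å for C6-O2 at the transition state.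

By bond order is meant the Wiberg bond order in the IAO basis, by charge the IAO charge, at B3LYP-D3(BJ)/def2-SVP. How far has each bond come on that measure? C6-S4 stands at 51% of its change in bond order at the transition state, and C6-O2 stands at 57% of its change in bond order. What about the two bonds at C1? The same structure has O2-C1 with a bond order of 1.51 and C1-S4 with a bond order of 1.38. Where does this point lie between reactant and product? The transition state is central, and along the path the bonds change in one stage.

Which way does charge move on the two atoms trading places at C6? For oxygen, the calculation starts with O2 with a charge of -0.27 e at the reactant end of the path and arrives at O2 with a charge of -0.35 e at the transition state. For sulfur, the pair is S4 with a charge of -0.13 e at the reactant end of the path and S4 with a charge of -0.04 e at the transition state.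

Now the height of the climb. Energies are given in electronic energy at ωB97M-V/def2-TZVP//B3LYP-D3(BJ)/def2-SVP in the gas phase and a barrier is counted from the minimum at the reactant end of the path, unless something else is named. The calculation gives a barrier that comes to 45.1 kcal/mol above the minimum at the reactant end of the path, in electronic energy at ωB97M-V/def2-TZVP//B3LYP-D3(BJ)/def2-SVP in the gas phase.

Does a surrounding continuum move that number? The barrier, counted from the reactant at its lowest located minimum, moves by 0.1 kcal/mol on the way from the gas phase into the SMD (solvation model based on density) continuum model of acetonitrile, at B3LYP-D3(BJ)/def2-SVP, in electronic energy: the two values count as about the same.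

And where does the step end? It ends with a reaction energy that comes to -11.9 kcal/mol between the minima at the two ends of the path, in electronic energy at ωB97M-V/def2-TZVP//B3LYP-D3(BJ)/def2-SVP in the gas phase.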